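In `O=[N+]([O-])c1ccc([CH:6]=[O+:4][BH3-:1])cc1>>O=[N+]([O-])c1ccc([CH2:6][O:4][BH2:1])cc1` the bond to be made is H1-C6 and the bond to be broken is B1-H1. The step drawn here, read from left to right, is a hydride shift from boron to carbon in the Lewis adduct of a borane and a carbonyl compound.

The reactant `[BH3-:1][O+:4]=[CH:6]c1ccc([N+](=O)[O-])cc1` is one molecule, the adduct of borane with para-nitrobenzaldehyde. Its boron atom, B1, bears three hydrogens, of which H1 is the one that moves, and a single bond to the oxygen atom O4. As drawn, B1 carries a formal negative charge and O4 a formal positive charge. O4 is joined to C6 by a double bond. Beyond O4, C6 bears one hydrogen and a carbon of a six-membered benzene ring. That ring carries a nitro group para to the ring carbon that bears C6. The nitro group has its own pair of formal charges, positive on nitrogen and negative on one oxygen, and both the ring and the nitro group are drawn unchanged on the two sides of the arrow.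

The atom H1 is bonded to B1 in the reactant and to C6 in the product. C6-O4 drops to a single bond. B1-O4 is drawn as a single bond on both sides of the arrow. The formal charges at B1 and O4 are gone in the product `[BH2:1][O:4][CH2:6]c1ccc([N+](=O)[O-])cc1`, where C6 bears two hydrogens, the former H1 among them, O4 is singly bonded to C6 and B1, and B1 bears two hydrogens.

In this class one molecule passes through the saddle point; level, geometries and harmonic frequencies: B3LYP-D3(BJ)/def2-SVP, gas phase; both barriers count from the reactant at its lowest located minimum. The energy that vibrations keep at absolute zero, the zero-point energy, differs between starting point and saddle point: that difference is added. 15.3 kcal/mol in electronic energy, 14.4 kcal/mol with zero-point energy: a correction of -0.9 kcal/mol. Four in five of 177 counted reactions of the class show a correction from -1.2 kcal/mol to -0.7 kcal/mol, median -0.9 kcal/mol. A margin of 0.3 kcal/mol around the electronic barrier less 0.9 kcal/mol took in at least four in five of these reactions: keep it for a further reaction. 15.3 kcal/mol less 0.9 kcal/mol leaves 14.4 kcal/mol; computed: 14.4 kcal/mol; the gap, 0.0 kcal/mol, lies inside the margin.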